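`CN1[CH2:1][C:2](c2ccc(F)cc2)=[C:6](C)[CH2:7]1`

At the reactant end of the path the molecule is a five-membered ring of one nitrogen and four carbons. The nitrogen carries a methyl group and is bonded to both ring methylene carbons, C1 and C7. C1 is bonded to C2 and C7 to C6, and C2 and C6 share the one double bond of the ring. C2 bears a para-fluorophenyl group, C6 a methyl group. One hydrogen on C1 is named H1, and one hydrogen on C7 is named H7. The reaction as drawn is `CN1[CH2:1][C:2](c2ccc(F)cc2)=[C:6](C)[CH2:7]1>>Cn1[cH:1][c:2](-c2ccc(F)cc2)[c:6](C)[cH:7]1.[H][H]`. The step drawn here, read from left to right, is a loss of dihydrogen from a five-membered ring (a 1,4-elimination across the ring).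

Which bonds does the drawing change? H1-C1 breaks, C7-H7 breaks, and H1-H7 forms, which gives one molecule of dihydrogen. On the right of the arrow C1 and C7 each keep one hydrogen, and the nitrogen keeps its methyl group. As drawn, C1-C2 and C6-C7 rise to double bonds, and C2-C6 drops to a single bond.

Three bonds carry the step, all of them at H1 and H7. By bond order is meant the Wiberg bond order in the IAO basis. What follows is electronic energy at B3LYP-D3(BJ)/def2-SVP in the gas phase wherever nothing else is named, with each barrier counted from the minimum at the reactant end of the path. The atoms to watch are H1 and H7, with C1 and C7 beside them. 5% into the stretch of the path in which the bonds change, the electronic energy at B3LYP-D3(BJ)/def2-SVP in the gas phase stands at 21.8 kcal/mol above the minimum at the reactant end of the path; H1-H7 is 1.66 Å long (bond order 0.05), H1-C1 is 1.19 Å long (0.85), C7-H7 is 1.21 Å long (0.84).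

Where does the transition state lie? The transition state lies at 36% of the stretch of the path in which the bonds change. Judged by how far the bond changes have come, the transition state is central.

How high does the path stand there? The calculation gives a 45.8 kcal/mol barrier in electronic energy above the minimum at the reactant end of the path at B3LYP-D3(BJ)/def2-SVP in the gas phase. Next to that stands a 48.2 kcal/mol barrier in electronic energy above the minimum at the reactant end of the path at ωB97M-V/def2-TZVP//B3LYP-D3(BJ)/def2-SVP in the gas phase.

Do the bonds at C1 and C7 break together, or one after the other? Along the path C7-H7 and H1-C1 change together. Which of the two has come further at the transition state? At the transition state, C7-H7 and H1-C1 are about equally far along.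

And how does C7-H7 go with H1-H7, the one new bond? Along the path C7-H7 and H1-H7 change together. Along the path the bonds change in one stage.

Now look again at H1 and H7, and at C1 and C7. 76% into the stretch of the path in which the bonds change, the electronic energy at B3LYP-D3(BJ)/def2-SVP in the gas phase stands at 25.8 kcal/mol above the minimum at the reactant end of the path; H1-H7 is 0.78 Å long (bond order 0.87), H1-C1 is 1.93 Å long (0.09), C7-H7 is 1.95 Å long (0.09).

The point at 76% of that stretch is not the path's end: its energy stands 21.2 kcal/mol above the minimum at the product end of the path. The step has a 4.6 kcal/mol reaction energy in electronic energy between the minima at the two ends of the path at B3LYP-D3(BJ)/def2-SVP in the gas phase.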